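Question: for the cycloaddition `FC(F)(F)[C:8]([CH:3]=[CH2:2])=[CH2:7].O=C/[CH:5]=[CH:4]/Cl>>O=C[C@H:5]1[CH2:7][C:8](C(F)(F)F)=[CH:3][CH2:2][C@@H:4]1Cl`, how high is the barrier at the level of the geometry, and what do the other levels give on the same structures?

Answer. Start from the structures as drawn. The diene `FC(F)(F)[C:8]([CH:3]=[CH2:2])=[CH2:7]` carries a trifluoromethyl group on C8, an inner carbon of the four-carbon chain; its two ends, C2 and C7, are plain methylene groups, and C3 bears only a hydrogen. In the partner `O=C/[CH:5]=[CH:4]/Cl` the double bond C4-C5 has a chlorine atom on C4 and an aldehyde group on C5, on opposite sides of that double bond. The product `O=C[C@H:5]1[CH2:7][C:8](C(F)(F)F)=[CH:3][CH2:2][C@@H:4]1Cl` is a ring of six carbons. To reach it, C2-C4 forms and C7-C5 forms. Within the diene, C2-C3 drops to a single bond and C8-C7 drops to a single bond, while C3-C8 rises to a double bond. C4-C5 drops to a single bond as well. The chlorine therefore ends up on the ring carbon next to C2, the aldehyde on the ring carbon next to C7, and the trifluoromethyl group stays on C8, now part of the ring's double bond.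

At the saddle point the reacting atoms form a ring of six atoms, the diene is s-cis, and the approach is exo. The saddle point and the minima on both sides were optimised at B3LYP-D3(BJ)/def2-SVP; each further level is a single point on those structures. Two things are open. How high is the barrier at the geometry's own level? And which number does each further level return for it?

A convention is needed at this point: barriers are counted from the separated molecules; unless something else is named they are given in electronic energy, in the gas phase, at B3LYP-D3(BJ)/def2-SVP. With that settled, the optimised structures yield a barrier of 10.6 kcal/mol in electronic energy above the separated molecules at B3LYP-D3(BJ)/def2-SVP in the gas phase, and the step comes with a -49.9 kcal/mol reaction energy in electronic energy between the separate, relaxed molecules of the two sides at B3LYP-D3(BJ)/def2-SVP in the gas phase.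

Take next the same level stripped of its dispersion term. The calculation then finds a barrier of 21.1 kcal/mol in electronic energy above the separated molecules at B3LYP/def2-SVP//B3LYP-D3(BJ)/def2-SVP in the gas phase. As for that term itself, at B3LYP-D3(BJ)/def2-SVP, in electronic energy, the D3(BJ) dispersion term lowers the barrier, counted from the separated molecules, by 10.5 kcal/mol. The reaction energy here is a -40.9 kcal/mol reaction energy in electronic energy between the separate, relaxed molecules of the two sides at B3LYP/def2-SVP//B3LYP-D3(BJ)/def2-SVP in the gas phase.

Now the next level by name. The single points lead to a barrier of 14.8 kcal/mol in electronic energy above the separated molecules at M06-2X/6-311+G(d,p)//B3LYP-D3(BJ)/def2-SVP in the gas phase. Set against the geometry's own level, in electronic energy in the gas phase, the change from B3LYP-D3(BJ)/def2-SVP to M06-2X/6-311+G(d,p)//B3LYP-D3(BJ)/def2-SVP raises the barrier, counted from the separated molecules, by 4.2 kcal/mol. Beside this stands a -51.5 kcal/mol reaction energy in electronic energy between the separate, relaxed molecules of the two sides at M06-2X/6-311+G(d,p)//B3LYP-D3(BJ)/def2-SVP in the gas phase.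

One level remains. For the reaction energy it has a -52.3 kcal/mol reaction energy in electronic energy between the separate, relaxed molecules of the two sides at PBE0-D3(BJ)/def2-TZVP//B3LYP-D3(BJ)/def2-SVP in the gas phase, and for the activation a barrier of 12.4 kcal/mol in electronic energy above the separated molecules at PBE0-D3(BJ)/def2-TZVP//B3LYP-D3(BJ)/def2-SVP in the gas phase. In electronic energy in the gas phase, the change from B3LYP-D3(BJ)/def2-SVP to PBE0-D3(BJ)/def2-TZVP//B3LYP-D3(BJ)/def2-SVP raises the barrier, counted from the separated molecules, by 1.7 kcal/mol.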